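`[Pd+:2]<-1(<-[n:6]2c(C3=[N:4]1C(C)(C)CO3)cccc2)[CH2:1][CH2:3]c1cn(/c(c(c1)C(N)=O)=N\[H])Cc1occc1`

A: Both sides of the step keep the ring on C3, with its imine, its amide and its furan on a methylene arm, and Pd2 keeps N4 and N6 throughout.

B: The step reads `[Pd+:2]<-1(<-[n:6]2c(C3=[N:4]1C(C)(C)CO3)cccc2)[CH2:1][CH2:3]c1cn(/c(c(c1)C(N)=O)=N\[H])Cc1occc1>>[PdH+:2]<-1<-2(<-[CH2:1]=[CH:3]2c2cn(/c(c(c2)C(N)=O)=N\[H])Cc2occc2)<-[N:4]2C(COC=2c2[n:6]1cccc2)(C)C`. The step is the loss of a beta hydrogen from a cationic palladium alkyl to the metal.

A: What sits on the metal?

B: At the start Pd2 carries a pyridine-oxazoline. The oxazoline carbon between N4 and the ring oxygen bonds to the pyridine carbon beside N6, and gem-dimethyl groups stand on the carbon next to N4. The alkyl chain runs from C1 to C3, and the ring on C3 hangs from its far end. The drawing leaves it out, but at the start H3 and C3 are already held by Pd2, an agostic contact.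

A: And what changes?

B: By the drawing, Pd2-H3 forms, and C3-H3 breaks; C3 joins Pd2 as part of the bound alkene. At the start C1 stands across Pd2 from N6, at the end the former H3 from N4; rearranged forms were not computed.

A: Both geometries and energies were produced by OrbMol v2 (a neural network potential). The forecast comes first, told through its reasons.

B: The forecaster saw the drawing, the kind of step and a note on the starting form, and no number, and it reasoned that the strong contact at the start had already paid for much of the distortion. It took the electron-poor cationic metal to pull hard on the stretched bond, giving a short, in-place hydrogen shift over a small barrier. It placed the new hydride beside C1, keeping the strongest ligands off a shared axis, and it judged that the gem-dimethyl groups near N4 cost little, as the ring on C3 could rotate away. It thought that this electron-rich ring would stabilise the forming alkene and offset the loss of the contact, leaving the product only slightly uphill. It suspected that the substituted alkene carbon would sit unevenly on the metal. It pictured the top as late, with Pd2-H3 almost a full bond and C3-H3 largely broken.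

A: What does the top look like in the calculation?

B: Begin with the moving hydrogen. C3-H3 is 1.26 Å at the outset and 1.68 Å at the top. At the top Pd2-H3 is 1.55 Å, at the finish 1.51 Å. On C3-H3 at the saddle point the forecaster named 1.50 Å, which is 0.18 Å too short. On Pd2-H3 at the transition state the forecaster named 1.60 Å, which is 0.05 Å too long.

A: And the carbon chain?

B: Pd2-C3 is 2.26 Å at the outset and 2.24 Å at the top. Pd2-C1 goes from 2.00 Å at the outset to 2.06 Å at the top and to 2.16 Å at the finish. At the top C1-C3 stands at 1.41 Å; it is 1.47 Å at the outset and 1.38 Å at the finish.

A: What about the nitrogens?

B: At the top Pd2-N6 measures 2.15 Å; it is 2.18 Å at the outset and 2.10 Å at the finish. Pd2-N4 passes from 2.08 Å through 2.16 Å at the top to 2.22 Å.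

A: Which level stands behind the energies?

B: OrbMol v2 approximates ωB97M-V/def2-TZVPD, and a small network trained at this level on like steps corrected the electronic energies.

A: And the charge?

B: The system is a singly charged cation, computed without a counterion. The scale is gas-phase electronic energy, from the starting minimum. The computation shows a barrier that comes to 1.6 kcal/mol. One starting conformer lies behind the barrier. For the barrier the forecast came to 5.0 kcal/mol, 3.4 kcal/mol too high.

A: And the end of the step?

B: Counted from the start, the final form is 1.8 kcal/mol lower. On the end minus the start the forecaster named 2.0 kcal/mol, which is 3.8 kcal/mol too high.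

A: What cautions go with these energies?

B: In one direction, forward or back, the barrier lies near the method's error. Electronic energies hold no zero-point energy, and a hydrogen moves in this step. The earlier and later steps of the cycle were not computed.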